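`CCC/[C:2](C)=[S+:5]/[O-:3].c1coc([C:1]#[CH:7])n1`

On C2 of `CCC/[C:2](C)=[S+:5]/[O-:3]` sit a propyl group and a methyl group. Across the C2-S5 double bond, the propyl group stands trans to O3, and the methyl group stands on the same side as O3. S5 carries the formal positive charge, and O3, bonded to it, carries the formal negative charge, so the molecule is neutral overall with a charged sulfur-oxygen unit at one end. C2, S5 and O3 make a chain of three atoms. The second molecule, `c1coc([C:1]#[CH:7])n1`, is built around a triple bond between C1 and C7. C7 is the end of the chain and carries a hydrogen. C1 carries an oxazole ring, joined through the ring carbon that lies between the ring oxygen and the ring nitrogen. The two carbons of the triple bond are therefore told apart by what they hold: a hydrogen on one, the oxazole ring on the other.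

The two ends of the three-atom chain add across the triple bond: C2-C1 forms, O3-C7 forms, C2-S5 drops to a single bond and C1-C7 drops to a double bond. The product, `CCC[C@@:2]1(C)[S:5][O:3][CH:7]=[C:1]1c1ncco1`, holds one new five-membered ring, running C2, S5, O3, C7, C1 and back to C2. Sulfur and oxygen stay bonded to each other, now side by side in the ring. C2 keeps the propyl and methyl groups, and with S5 and C1 it has four different neighbours; the product is drawn with one defined configuration there. C1 keeps the oxazole ring and shares the ring double bond with C7. C7 keeps its hydrogen and is now bonded to O3. The oxazole ring itself comes through unchanged, hanging on C1, right next to C2.

For this reaction's class there is a card, counted over 33 reactions that we computed ourselves; as drawn, each is a 1,3-dipolar cycloaddition of a sulfine (a thiocarbonyl oxide) to an alkyne, and each has a path that joins its two ends; all of them are computed here along the path that bonds the substituted carbon of the alkyne to the carbon end of the dipole, and vary in the group trans to the oxygen on the thiocarbonyl S-oxide's methyl-bearing carbon and in the group on the triple bond. A barrier counts from the separated molecules; all energies are electronic, at ωB97M-V/def2-TZVP//B3LYP-D3(BJ)/def2-SVP in the gas phase. The card's median barrier is 19.5 kcal/mol, and eight of ten of its barriers lie between 17.0 kcal/mol and 23.7 kcal/mol. How far such an estimate carries, the members show: left out in turn and given the median of the others, they are missed by 1.9 kcal/mol on the mean; for 64% of them the estimate lies within two kcal/mol. For this reaction the estimate, the median of the other members, is 19.5 kcal/mol. The calculation gives a barrier of 19.7 kcal/mol. This barrier lies inside the span in which eight of ten of the card's barriers lie. The estimate is 0.2 kcal/mol too low; this miss is smaller than the card's mean error, 1.9 kcal/mol. At the saddle point, C2-C1 measures 2.32 Å to 2.54 Å in eight of ten of the card's reactions, 2.41 Å by the card's estimate and 2.47 Å in the calculation; O3-C7 measures 1.90 Å to 2.04 Å in eight of ten of the card's reactions, 1.98 Å by the card's estimate and 1.91 Å in the calculation. By how far its bonds have changed, this is an early transition state.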